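Take the reaction as drawn, and you start with the groups at its reacting atoms: `COC(=O)[C@:8]1([N+:7](=[O:9])[O-:6])CCCCC[CH2:1]1>>COC(=O)[C:8]1=[CH:1]CCCCC1.[N:7](=[O:9])[OH:6]`. The step drawn here, read from left to right, is a five-centre loss of nitrous acid from a nitroalkane. What do you find on C8? That carbon carries the nitro group through the C8-N7 bond, and it also carries a methyl ester through the ester's carbonyl carbon. It has no hydrogen of its own. Next door stands C1, a ring methylene, and H1 is one of its two hydrogens. The left side is a single molecule, a saturated seven-membered carbon ring with both groups on one ring carbon. And the right side? You count two molecules there. One is a seven-membered ring with one double bond, its ester on a carbon of that double bond. The other is nitrous acid. Which bonds are gone? C8-N7 breaks, which takes the nitrogen off the ring, and H1-C1 breaks as well. Which bond is new? H1-O6 forms, placing H1 on an oxygen of the nitro group. In the reactant, N7 has a formal positive charge and O6 a formal negative one; in nitrous acid, both atoms are neutral, and O9 is the doubly bonded oxygen on N7. In the ring, C1-C8 rises to a double bond, and C1 ends with one hydrogen. Everything here is at B3LYP-D3(BJ)/def2-SVP in the gas phase, the geometries and harmonic frequencies too; the class is one in which one molecule becomes two; both reaction energies are differences between the separate, relaxed molecules of the two sides, product side less reactant side. A correction of -3.7 kcal/mol leads from this step's reaction energy of 19.4 kcal/mol in electronic energy to 15.7 kcal/mol with zero-point energy. Every vibration keeps some energy even at absolute zero, its zero-point energy; two molecules made from one have fewer vibrations together than the one had. For the 8,144 computed steps of whatever class in which one molecule becomes two, the largest with 24 non-hydrogen atoms, around a median of -3.8 kcal/mol, four in five of the corrections lie from -5.0 kcal/mol to -2.4 kcal/mol; without a class to go by, the estimate is the electronic reaction energy less 3.8 kcal/mol, give or take 1.4 kcal/mol. For the 66 steps counted in this class alone the correction has a median of -4.3 kcal/mol and spans -4.7 kcal/mol to -3.8 kcal/mol in four cases of five; the step told here stands over that range. The class's rule gives a further step's reaction energy with zero-point energy as its electronic reaction energy less 4.3 kcal/mol, give or take 0.5 kcal/mol, that range's farthest reach from its median; the two margins come from how far the corrections scatter; the error of the level itself is in neither. For this step the count of molecules alone leads to 15.6 kcal/mol, the calculation to 15.7 kcal/mol: a gap of 0.1 kcal/mol, inside the count's margin of 1.4 kcal/mol. With the class's median instead, 19.4 kcal/mol less 4.3 kcal/mol makes 15.1 kcal/mol, 0.6 kcal/mol away from the computed 15.7 kcal/mol, outside the class's margin of 0.5 kcal/mol; of the two the rule by the count of molecules lands nearer.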